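How high is the barrier of the step below, and what do its two reacting bonds look like at the saddle point?

`O=[C:6]([O-:3])n1c(c2n(c(nc2cc1)CCCC)Cc1ccc(-c2ccccc2-c2nnn[nH]2)cc1)=O.C[CH2:4][Br:5]>>c1cccc(-c2nnn[nH]2)c1-c1ccc(Cn2c3c(=O)n([C:6](=O)[O:3][CH2:4]C)ccc3nc2CCCC)cc1.[Br-:5]`

The step is a halide displacement at carbon by a carboxylate.

Which bonds have to change? Comparing the two sides, O3-C4 forms and C4-Br5 breaks. The butyl chain, the fused rings and the biaryl arm with its four-nitrogen ring are drawn alike on both sides.

What sits on the reacting atoms? In the substrate, O3 bears the formal negative charge and is bonded to C6. C6 also carries a doubly bonded oxygen and is attached to a ring nitrogen, the one next to the ring carbonyl. In the bromoethane, C4 is a methylene carbon that bears a methyl group and Br5. In the products, O3 is bonded to C4 and carries no formal charge, and Br5 is a bromide ion.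

How long are the two reacting bonds at the transition state? The computed structure shows O3-C4 of length 2.03 Å and C4-Br5 at 2.51 Å in the transition state. Beside these stand C4-Br5 measuring 1.98 Å at the reactant end and O3-C4 measuring 1.47 Å at the product end of the path.

What do the bond orders say about the same two bonds? For these numbers, Wiberg bond orders and charges come from GFN2-xTB. The saddle point has O3-C4 with a bond order of 0.29 at the saddle point and C4-Br5 with a bond order of 0.51.

C6-O3 is drawn as a single bond on both sides. What is its bond order in that picture? The same structure carries C6-O3 with a bond order of 1.45.

Which partner gives charge, and which receives it? In the calculation, the substrate has given up charge at the saddle point, and the bromoethane has taken up charge at the saddle point.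

Only the height remains. As a convention, the scale is gas-phase free energy (1 atm, 298 K, low modes after Grimme), from the complex of both partners, if nothing else is said. The neural network potential OrbMol v2 yielded both energies and geometries. For this step the calculation arrives at a barrier that comes to 18.6 kcal/mol. A single initial conformer stands behind the barrier. The potential imitates ωB97M-V with def2-TZVPD.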